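Two bonds have to be made in `CC(=O)/[CH:3]=[N+:5](/C)[O-:6].CC[C:8](C)=[CH2:9]>>CC[C@@:8]1(C)[C@H:3](C(C)=O)[N:5](C)[O:6][CH2:9]1`: C3-C8 and O6-C9. I see no bond to break outright. C3-N5 drops to a single bond. C8-C9 drops to a single bond.

As drawn, from left to right, this step is a 1,3-dipolar cycloaddition of a nitrone to an alkene.

Now I read the partners. C3 carries one hydrogen and a carbonyl group with a methyl group on it. N5 carries a methyl group and O6. N5 bears a formal plus charge and O6 a formal minus charge. C8 carries a methyl group and an ethyl group. C9 is a methylene end. So C3 joins C8, and O6 joins C9. In the product, C3, N5, O6, C9 and C8 make a ring of five atoms, and the formal charges are gone.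

I take the exo saddle point, with the carbonyl group on C3 s-trans to the reacting C3-N5 double bond. There the reacting atoms form a ring of five atoms. This saddle point and the minima on both sides were optimised at B3LYP-D3(BJ)/def2-SVP. Every other level here is a single point on those geometries.

My questions are plain. How high is the barrier at the geometry's own level? How far does that number differ at the other levels? And how far does the reaction energy differ?

One convention comes in here: unless something else is named, an energy here is an electronic energy at B3LYP-D3(BJ)/def2-SVP in the gas phase and a barrier is counted from the separated molecules.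

I start with the shifts, and with the dispersion term. At B3LYP-D3(BJ)/def2-SVP, in electronic energy, the D3(BJ) dispersion term lowers the barrier, counted from the separated molecules, by 11.1 kcal/mol. I step to another level: from B3LYP-D3(BJ)/def2-SVP to M06-2X/6-311+G(d,p)//B3LYP-D3(BJ)/def2-SVP the barrier, counted from the separated molecules, rises by 3.0 kcal/mol; both barriers are in electronic energy in the gas phase. Then I step again: from B3LYP-D3(BJ)/def2-SVP to PBE0-D3(BJ)/def2-TZVP//B3LYP-D3(BJ)/def2-SVP the barrier, counted from the separated molecules, rises by 3.8 kcal/mol; both barriers are in electronic energy in the gas phase. One step remains: from B3LYP-D3(BJ)/def2-SVP to ωB97X-D/6-311+G(d,p)//B3LYP-D3(BJ)/def2-SVP the barrier, counted from the separated molecules, rises by 4.7 kcal/mol; both barriers are in electronic energy in the gas phase.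

Now the barriers themselves, with the geometry's own level at the head. Keeping the structures of the saddle point and of the minima on both sides as B3LYP-D3(BJ)/def2-SVP gave them, the barrier in electronic energy above the separated molecules in the gas phase is 13.1 kcal/mol at B3LYP-D3(BJ)/def2-SVP, 24.2 kcal/mol at B3LYP/def2-SVP, 16.1 kcal/mol at M06-2X/6-311+G(d,p), 16.9 kcal/mol at PBE0-D3(BJ)/def2-TZVP and 17.8 kcal/mol at ωB97X-D/6-311+G(d,p).

That leaves the reaction energies. At the geometry's own level I write down a -24.1 kcal/mol reaction energy at B3LYP-D3(BJ)/def2-SVP in the gas phase, in electronic energy, between the separate, relaxed molecules of the two sides. Next in my list stands a -14.3 kcal/mol reaction energy at B3LYP/def2-SVP//B3LYP-D3(BJ)/def2-SVP in the gas phase, in electronic energy, between the separate, relaxed molecules of the two sides. Then comes a -30.5 kcal/mol reaction energy at M06-2X/6-311+G(d,p)//B3LYP-D3(BJ)/def2-SVP in the gas phase, in electronic energy, between the separate, relaxed molecules of the two sides. After that I have a -25.6 kcal/mol reaction energy at PBE0-D3(BJ)/def2-TZVP//B3LYP-D3(BJ)/def2-SVP in the gas phase, in electronic energy, between the separate, relaxed molecules of the two sides. The list closes with a -27.8 kcal/mol reaction energy at ωB97X-D/6-311+G(d,p)//B3LYP-D3(BJ)/def2-SVP in the gas phase, in electronic energy, between the separate, relaxed molecules of the two sides.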